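The reactant `OC/[CH:9]=[CH:5]/[CH2:8][O:2][CH:1]=[CH2:6]` is an ether in which O2 joins two unsaturated fragments. On one side O2 carries a vinyl group made of C1 and the terminal methylene C6. On the other side it is bonded to the methylene C8, which continues through C5 to C9, and C9 bears a hydroxymethyl group. The hydroxyl oxygen itself stands outside the set of reacting atoms. In the product `OC[C@@H:9]([CH2:6][CH:1]=[O:2])[CH:5]=[CH2:8]` the hydroxymethyl group still sits on C9, now a stereocentre, and C1 has become an aldehyde carbon.

The drawn structures fix what must happen. C6-C9 forms. O2-C8 breaks. C1-O2 rises to a double bond, as does C8-C5. C6-C1 drops to a single bond, and so does C5-C9. The reacting atoms form a ring of six atoms at the transition state, and its shape is a chair.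

From the structures alone, a forecaster expected the electrons to move around this ring in a single cyclic motion, so that no intermediate should appear. On the sequence, the forecaster reasoned that the carbon-oxygen bond to be broken is weaker than the carbon-carbon bond to be made. It reasoned further that the substituent on C9 would resist bond making somewhat and would stabilise positive character at the allyl end, so breaking should come first. On the position of the saddle point, the forecaster argued that the release of energy would push it toward the reactant side, while the stretching of the breaking bond would push it the other way. The two influences were expected to balance. For the barrier, the forecaster assumed that a simple substituent at the terminal carbon would change the value of the unsubstituted ether only slightly.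

Two conventions are needed for the walk along the path. On energies: unless something else is named, an energy here is an electronic energy at B3LYP-D3(BJ)/def2-SVP in the gas phase, and a barrier is counted from the minimum at the reactant end of the path. On bonding: bond orders are Wiberg bond orders in the IAO basis.

What there is to look at on the reactant side of the path is the pair C6-C9 and O2-C8: at 27% of the stretch of the path in which the bonds change the electronic energy at B3LYP-D3(BJ)/def2-SVP in the gas phase is 22.6 kcal/mol above the minimum at the reactant end of the path, with C6-C9 at 2.53 Å (bond order 0.15), O2-C8 at 1.77 Å (0.63). The location of the saddle point comes next: the transition state lies at 42% of the stretch of the path in which the bonds change. In terms of bond change, the blind forecast that the transition state would be central holds: judged by how far the bond changes have come, the transition state is central. The same pair of bonds deserves a look at the product end, where at 98% of the stretch of the path in which the bonds change the electronic energy at B3LYP-D3(BJ)/def2-SVP in the gas phase is 3.8 kcal/mol below the minimum at the reactant end of the path, with C6-C9 at 1.66 Å (bond order 0.90), O2-C8 at 2.45 Å (0.04).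

Whether the two bonds keep pace is a separate question. O2-C8 is half changed at 37% of the stretch of the path in which the bonds change, whereas C6-C9 is half changed at 56% of that stretch. The blind forecast that O2-C8 would change before C6-C9 along the path holds: along the path C6-C9 lags behind O2-C8. As to the form of the profile, the forecast that the path would run in one stage holds: the path runs in one stage.

There remains the height of the climb. The path itself has a barrier in electronic energy above the minimum at the reactant end of the path at B3LYP-D3(BJ)/def2-SVP in the gas phase that comes to 25.9 kcal/mol. A single-point evaluation on the same geometries yields a barrier in electronic energy above the minimum at the reactant end of the path at ωB97M-V/def2-TZVP//B3LYP-D3(BJ)/def2-SVP in the gas phase that comes to 32.1 kcal/mol. Concerning the estimate of this quantity, the blind forecast of 27.0 kcal/mol for the barrier in electronic energy above the minimum at the reactant end of the path at B3LYP-D3(BJ)/def2-SVP in the gas phase lies 1.1 kcal/mol over the calculated value and counts as a hit.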